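`O=c1o[cH:4][cH:7][cH:5][c:6]1Cl.CS[C:8]#[C:9]C`

Two bonds have to be made in this step, C6-C8 and C4-C9, and the drawing shows none broken outright: `O=c1o[cH:4][cH:7][cH:5][c:6]1Cl.CS[C:8]#[C:9]C>>CS[C:8]1=[C:9](C)[C@H:4]2OC(=O)[C@:6]1(Cl)[CH:5]=[CH:7]2`. As drawn, from left to right, this step is a Diels-Alder reaction of a 2-pyrone with an alkyne. In the ring of the reactant, C4 carries the ring oxygen and a hydrogen, while C6 carries the chlorine and the carbonyl carbon. In the alkyne, C8 bears the methylthio group and C9 the methyl group. Among the bonds that stay, C6-C5 and C7-C4 drop to a single bond, C5-C7 rises to a double bond, and the triple bond C8-C9 ends as a double bond. In the product, the ring oxygen and the carbonyl carbon form a bridge between C4 and C6.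

How high is the saddle point between these structures? Which figure is meant when one speaks of the barrier, and what happens to it as one kind of energy gives way to the next? And where does the step lead?

The level is ωB97M-V/def2-TZVP//B3LYP-D3(BJ)/def2-SVP in the gas phase and the energies are given in electronic energy, unless something else is named; a barrier is counted from the separated molecules. For the saddle point, the calculation gives a 21.7 kcal/mol barrier in electronic energy above the separated molecules at ωB97M-V/def2-TZVP//B3LYP-D3(BJ)/def2-SVP in the gas phase.

Zero-point energy is the vibrational energy that a molecule keeps even in its lowest quantum state. With this term included, the saddle point carries a 22.6 kcal/mol barrier in electronic energy with zero-point energy above the separated molecules at ωB97M-V/def2-TZVP//B3LYP-D3(BJ)/def2-SVP in the gas phase. Going from electronic energy to electronic energy with zero-point energy at B3LYP-D3(BJ)/def2-SVP in the gas phase moves the barrier, counted from the separated molecules, by 0.9 kcal/mol, which counts as about the same.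

Enthalpy is the next kind of energy, and here the figure is a 22.1 kcal/mol barrier in enthalpy above the separated molecules at ωB97M-V/def2-TZVP//B3LYP-D3(BJ)/def2-SVP in the gas phase. Going from electronic energy to enthalpy at B3LYP-D3(BJ)/def2-SVP in the gas phase moves the barrier, counted from the separated molecules, by 0.4 kcal/mol, which counts as about the same.

Free energy comes next, in its harmonic form, as a 36.8 kcal/mol barrier in free energy (harmonic, 1 atm) above the separated molecules at ωB97M-V/def2-TZVP//B3LYP-D3(BJ)/def2-SVP in the gas phase. Going from electronic energy to free energy (harmonic, 1 atm) at B3LYP-D3(BJ)/def2-SVP in the gas phase raises the barrier, counted from the separated molecules, by 15.1 kcal/mol.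

What does the treatment of the low modes do to this figure? Treated after Grimme, they give a 36.9 kcal/mol barrier in free energy (low modes after Grimme, 1 atm) above the separated molecules at ωB97M-V/def2-TZVP//B3LYP-D3(BJ)/def2-SVP in the gas phase.

The standard state is the remaining setting in this series. The harmonic treatment then yields a 34.9 kcal/mol barrier in free energy (harmonic, 1 M) above the separated molecules at ωB97M-V/def2-TZVP//B3LYP-D3(BJ)/def2-SVP in the gas phase. The treatment after Grimme yields a 35.0 kcal/mol barrier in free energy (low modes after Grimme, 1 M) above the separated molecules at ωB97M-V/def2-TZVP//B3LYP-D3(BJ)/def2-SVP in the gas phase. Going from electronic energy to free energy (low modes after Grimme, 1 M) at B3LYP-D3(BJ)/def2-SVP in the gas phase raises the barrier, counted from the separated molecules, by 13.3 kcal/mol.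

There remain the two ends of the path. The step has a -25.4 kcal/mol reaction energy in electronic energy between the minima at the two ends of the path at B3LYP-D3(BJ)/def2-SVP in the gas phase. The step also has a -30.2 kcal/mol reaction energy in electronic energy between the minima at the two ends of the path at ωB97M-V/def2-TZVP//B3LYP-D3(BJ)/def2-SVP in the gas phase.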